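I begin with what the forecaster could see: the structures and the bonds that change. It could see no number of the calculation. I write the step down as drawn: `[C@H]1(O)[C@@](C)(C[N:4](CCC[CH2:2][Br:5])Cc2occc2)[C@H]2CCC(=C)[C@@H](/C=C/C3C(OCC=3)=O)[C@]2(C)CC1>>C1([C@@H](/C=C/C2=CCOC2=O)[C@]2([C@@H]([C@]([C@@H](CC2)O)(C)C[N+:4]2(CCC[CH2:2]2)Cc2occc2)CC1)C)=C.[Br-:5]`. The change drawn is a displacement of bromide by an amine of the same chain, which closes a ring.

I read the drawing first. N4 bears three carbon groups: a methylene joined to a furan ring, a methylene joined to the fused ring framework, and the chain that ends in C2. Three methylene groups lie between N4 and C2. C2 carries Br5. N4-C2 forms. C2-Br5 breaks. Every other bond stays as drawn. The products are a cation with a new five-membered ring, one nitrogen in that ring, and a bromide anion.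

Now the forecaster's reasoning. The forecaster reasoned that two neutral centres become a cation and an anion, with nothing to shield them in the gas phase. It expected a late transition state. It expected C2-Br5 to be well stretched there. It expected N4-C2 to be only moderately longer than in the product. The forecaster thought the closure to five members would be easy. The forecaster judged that the alkyl groups on N4 would help carry the developing charge. Bromide should be a good leaving group. The forecaster assumed that the furan and the large framework would help stabilise the ion pair. The forecaster concluded that the barrier should lie below that of an intermolecular case of this type.

I turn to the calculation. The energies and structures were taken from the neural network potential OrbMol v2. Counting starts at the minimum at the start of the path, in gas-phase electronic energy.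

How high is the step? The climb comes out as a 29.2 kcal/mol barrier. The blind guess of 22.0 kcal/mol for the barrier came out 7.2 kcal/mol too low. A single initial conformer stands behind the barrier.

My next question concerns the bonds themselves. The bond orders are of Wiberg's kind, by GFN2-xTB. On that scale I find N4-C2 with a bond order of 0.32 at the transition state, beside C2-Br5 with a bond order of 0.55. By these bond orders, the transition state lies earlier than the forecaster expected.

Now the lengths, one bond at a time. I take C2-Br5 now. The optimised structures give C2-Br5 of length 1.95 Å at the start of the path, then C2-Br5 measuring 2.50 Å in the transition structure. The guess of 2.55 Å for C2-Br5 lay 0.05 Å too long.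

That leaves N4-C2. In the calculation I find N4-C2 measuring 1.51 Å at the path's end, beside an N4-C2 separation of 2.07 Å at the saddle point. The guess of 2.05 Å for N4-C2 was 0.02 Å too short. The potential aims to copy ωB97M-V in def2-TZVPD.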